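`C[C:3](N)([CH2:8]O)[CH2:7][O:2]N`

Amino and methyl groups on C3, a hydroxyl on C8, an amino group on O2: that is what flanks the reacting atoms in `C[C:3](N)([CH2:8]O)[CH2:7][O:2]N>>C[C:3](N)([O:2]N)[CH2:7][CH2:8]O`. This step is classed by the bonds that change in it: a carbon-carbon bond forms, a carbon-oxygen bond forms, a carbon-carbon bond breaks and a carbon-oxygen bond breaks; the other members are steps that start from one molecule, taken from two public data sets and computed anew, that share this pattern. In the steps of one class the same bonds change and the same ones share an atom; the members have at most 10 non-hydrogen atoms. The reactant `C[C:3](N)([CH2:8]O)[CH2:7][O:2]N` is one acyclic molecule. C3 is a fully substituted carbon with no hydrogen on it, and its two remaining substituents are the methylene carbons C7 and C8. C8 is the carbon of a hydroxymethyl arm. C7 links C3 to O2, and O2 is the oxygen of an aminooxy unit, bound to carbon on one side and to nitrogen on the other. At C8, C3-C8 breaks and C7-C8 forms. At O2, C7-O2 breaks and C3-O2 forms. The atoms C3, C8, C7 and O2 make up the ring of four reacting atoms at the saddle point, and each side of that ring is one of the four changing bonds. The product `C[C:3](N)([CH2:7][CH2:8]O)[O:2]N` has a new hydroxyethyl arm on C3, and C3 now bears the amino nitrogen and the aminooxy oxygen on one carbon. The two barriers are taken from the minimum at the reactant end of the path; one level serves throughout, B3LYP-D3(BJ)/def2-SVP in the gas phase, for geometries and harmonic frequencies too; in this class one molecule passes through the saddle point. Vibrations keep half a quantum each even at absolute zero: the zero-point energy; its change on the way to the saddle point goes into the barrier. This step's barrier goes from 77.1 kcal/mol in electronic energy to 72.8 kcal/mol with zero-point energy: by -4.3 kcal/mol. Counted over 92 of the class's steps, the correction has a median of -4.3 kcal/mol; the middle four fifths reach from -5.2 kcal/mol to -3.1 kcal/mol; the step told here lies inside that range. On a further step of the class take 4.3 kcal/mol off the electronic barrier and keep a margin of 1.2 kcal/mol: that held in at least four of five counted steps. On this step the rule predicts 72.8 kcal/mol, the calculation finds 72.8 kcal/mol, 0.0 kcal/mol away, inside the margin.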